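`C([C@@]1(C)O[C@@H]1[CH:9]=[O:8])CC=C(C)C.[CH:3]1=[C:1]([N:2]2[C@@H](CCC2)[C:4](=O)[OH:7])CCOC1`

Keep three bonds in view today, C9-C3, O8-H7 and H7-O7, as you read the reaction: `C([C@@]1(C)O[C@@H]1[CH:9]=[O:8])CC=C(C)C.[CH:3]1=[C:1]([N:2]2[C@@H](CCC2)[C:4](=O)[OH:7])CCOC1>>[C:1]1(/CCOC[C@H:3]1[C@H:9]([C@H]1O[C@]1(C)CCC=C(C)C)[OH:8])=[N+:2]1\CCC[C@H]1[C:4]([O-:7])=O`. What has to be made and broken? C9-C3 forms, a new bond between the aldehyde carbon C9 and the ring carbon C3 of the enamine. O8-H7 forms and H7-O7 breaks: in the reactants H7 is bonded to the carboxyl oxygen O7, and in the product it is bonded to the aldehyde oxygen O8. C1-C3 drops to a single bond, N2-C1 becomes double, and C9-O8 falls to a single bond. The product bears a formal positive charge on N2 and a formal negative charge on O7. The drawing shows an addition of a proline enamine to an aldehyde.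

How large is the barrier? And how many numbers can one saddle point carry? Let us fix the convention: barriers count from the isolated molecules, as gas-phase electronic energy, save where noted. The source of the geometries and energies is a neural network potential named OrbMol v2. For our saddle point the computation finds an 8.0 kcal/mol barrier in electronic energy above the isolated molecules. The path was followed from one initial conformer.

What happens when you leave bare electronic energy behind? The treatment of low modes after Grimme places the entropy of each vibration between that of a harmonic oscillator and that of a free rotor, the softer the vibration the closer to the rotor, while zero-point energy and enthalpy stay harmonic. With that treatment in hand you meet a 23.9 kcal/mol barrier in free energy (1 atm, 298 K, low modes treated after Grimme) above the separate molecules. Put as a shift, on the scale of free energy, the barrier counted from the isolated molecules is 15.9 kcal/mol higher than in electronic energy.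

And from where do you count, when two partners meet? The electronic barrier is 4.6 kcal/mol higher from the two partners' complex than from the separated molecules. The same saddle point carries a 12.6 kcal/mol barrier in electronic energy above the complex of the two partners. It carries a 14.1 kcal/mol barrier in free energy above the two partners' complex as well.

Where does the step lead? The calculation shows a reaction energy that comes to -9.6 kcal/mol in electronic energy between the two end minima (counted from the reactants' complex, not from the separated molecules). The potential imitates ωB97M-V/def2-TZVPD. The energy of the saddle point was lowered by three tenths of a kcal/mol, to match DFT on like steps. Zero-point energy is left out of the electronic energies, while a hydrogen moves in this step.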